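Notes to self, groups at the reacting atoms, straight from the drawing: `C[C@@H]1C[C@H](C)[O:6][CH2:7]1>>C[C@@H]1C[C@H](C)[O+:6]=[C-:7]1.[H][H]`. The reactant `C[C@@H]1C[C@H](C)[O:6][CH2:7]1` is a saturated five-membered ring of four carbons and one oxygen, a tetrahydrofuran with two methyl groups on it. O6 is the ring oxygen. It bears no hydrogen, and its two neighbours are both ring carbons. One of them is C7, a methylene carbon carrying H7a and H7b and no substituent beyond those two hydrogens. The other neighbour of O6 is a ring carbon with a methyl group and one hydrogen. The ring carbon next to C7 on its other side also bears a methyl group and one hydrogen. A plain ring methylene links these two methyl-bearing carbons. Both are stereocentres, and the drawing leaves both untouched.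

Its class: steps of two public data sets, computed anew, in which bonds between the same elements form, break and change their order in the same pattern.

Now the step itself, which involves just four named atoms. C7-H7a breaks and C7-H7b breaks. Both hydrogens start on the same carbon, and H7a-H7b forms in the same step, giving the hydrogen molecule `[H][H]`. C7-O6 rises to a double bond. At the saddle point C7, H7a and H7b form a three-membered ring of reacting atoms, and C7-O6 lies outside that ring. No carbon-carbon bond is on the list of changes, and the methyl groups take no part in the drawn change. New in the ring product `C[C@@H]1C[C@H](C)[O+:6]=[C-:7]1`: C7 bears no hydrogen and a formal negative charge, and O6 bears a formal positive charge. The whole molecule stays neutral as drawn.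

Barriers from the minimum at the reactant end of the path, in electronic energy, in the gas phase, on geometries optimised at B3LYP-D3(BJ)/def2-SVP. This step's barrier reads 89.3 kcal/mol at M06-2X/def2-TZVP and 86.7 kcal/mol at ωB97M-V/def2-TZVP, a move by -2.6 kcal/mol. For that change the class's median is -2.8 kcal/mol over 75 steps computed alike; eight of ten lie between -3.0 kcal/mol and -2.5 kcal/mol; this step lies inside that span. For a next step of this class computed alike: add the class's median to the barrier at M06-2X/def2-TZVP and allow for 0.3 kcal/mol: in eight of ten or more of these steps the sum lay that near the barrier at ωB97M-V/def2-TZVP. This step's own sum, 86.5 kcal/mol, misses its barrier at ωB97M-V/def2-TZVP by 0.2 kcal/mol: within the allowance; without the median added the miss is 2.6 kcal/mol; this step is one of the 75 steps counted.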